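Which groups sit on the atoms that react? The step as drawn: `CC[N+:8](=[CH2:7])[O-:1].C[C:4](C)=[CH:3]OC(F)(F)F>>CC[N:8]1[CH2:7][C:4](C)(C)[C@H:3](OC(F)(F)F)[O:1]1`. C7 is a methylene end, double-bonded to N8, and N8 carries the ethyl group and O1. On the other partner, C4 bears two methyl groups, and its neighbour C3 bears the trifluoromethoxy group and one hydrogen. As drawn, from left to right, this step is a 1,3-dipolar cycloaddition of a nitrone to an alkene.

What must change? C7-C4 and O1-C3 form, while C7-N8 and C4-C3 drop to a single bond. The drawn product `CC[N:8]1[CH2:7][C:4](C)(C)[C@H:3](OC(F)(F)F)[O:1]1` holds a ring of five atoms: N8, O1, C3, C4 and C7.

How high should the climb be, and how much should the step give back? The forecaster reasoned that the trifluoromethyl group would reduce donation from the ether oxygen. It expected the quaternary centre forming at C4 to push the barrier up as well. The forecaster reasoned that two new single bonds in place of the pi bonds should release energy over the whole step, and it thought the forming quaternary carbon and the ring would reduce the gain.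

Now the climb itself, and a zero has to be named for it. Unless something else is named, barriers are counted from the separated molecules and given in electronic energy, in the gas phase, at ωB97M-V/def2-TZVP//B3LYP-D3(BJ)/def2-SVP. The calculation gives a barrier of 15.7 kcal/mol in electronic energy above the separated molecules at ωB97M-V/def2-TZVP//B3LYP-D3(BJ)/def2-SVP in the gas phase. The blind forecast of 16.0 kcal/mol for the barrier in electronic energy above the separated molecules at ωB97M-V/def2-TZVP//B3LYP-D3(BJ)/def2-SVP in the gas phase lies 0.3 kcal/mol over the calculated value and counts as a hit.

What if the count starts from the complex of the two partners? For that zero the saddle point stands at a barrier of 20.8 kcal/mol in electronic energy above the complex of the two partners at ωB97M-V/def2-TZVP//B3LYP-D3(BJ)/def2-SVP in the gas phase. And how far apart do the two zeros lie on the level of the geometries? Counted from the complex of the two partners the barrier in electronic energy at B3LYP-D3(BJ)/def2-SVP in the gas phase is 7.6 kcal/mol higher than counted from the separated molecules. One caution: in a basis of this size each partner borrows the other's basis functions once the two are close, which lowers the complex and the transition state by a few kcal/mol against the separated molecules (basis-set superposition).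

The next thing to ask is what other levels make of the same geometries. With the saddle point and the minima on both sides kept as optimised at B3LYP-D3(BJ)/def2-SVP, the barrier in electronic energy above the separated molecules in the gas phase comes to 9.1 kcal/mol at B3LYP-D3(BJ)/def2-SVP, 13.8 kcal/mol at M06-2X/6-311+G(d,p), 14.8 kcal/mol at PBE0-D3(BJ)/def2-TZVP and 15.7 kcal/mol at ωB97M-V/def2-TZVP. How far does each of two of them stand from the reference? With B3LYP-D3(BJ)/def2-SVP as the reference, M06-2X/6-311+G(d,p)//B3LYP-D3(BJ)/def2-SVP gives a barrier, counted from the separated molecules, that is 4.7 kcal/mol higher, in electronic energy in the gas phase. With B3LYP-D3(BJ)/def2-SVP as the reference, PBE0-D3(BJ)/def2-TZVP//B3LYP-D3(BJ)/def2-SVP gives a barrier, counted from the separated molecules, that is 5.7 kcal/mol higher, in electronic energy in the gas phase.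

Where does the step lead? The two sides show a reaction energy of -40.4 kcal/mol in electronic energy between the separate, relaxed molecules of the two sides at ωB97M-V/def2-TZVP//B3LYP-D3(BJ)/def2-SVP in the gas phase. The path has a reaction energy of -35.3 kcal/mol in electronic energy between the minima at the two ends of the path at ωB97M-V/def2-TZVP//B3LYP-D3(BJ)/def2-SVP in the gas phase. The reference level has a reaction energy of -28.6 kcal/mol in electronic energy between the minima at the two ends of the path at B3LYP-D3(BJ)/def2-SVP in the gas phase. On the energy of the whole step, the blind forecast of -30.0 kcal/mol for the reaction energy in electronic energy between the separate, relaxed molecules of the two sides at ωB97M-V/def2-TZVP//B3LYP-D3(BJ)/def2-SVP in the gas phase lies 10.4 kcal/mol over the calculated value.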